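Question: how high is the barrier when `C[O-]` displaces bromide from `CCC(Br)CC`, how long are the two changing bonds at the saddle point, and where on the path does that saddle point lie?

The forecaster thought at once of a bimolecular substitution at a secondary carbon. It reasoned that the oxygen would approach the carbon from the side opposite the bromine, and that bromide would leave in the same step. The forecaster argued that the two ethyl groups on the reacting carbon should raise the barrier relative to a substrate with fewer branches. It reasoned that an anion in a polar aprotic continuum would stay reactive, but that the continuum should stabilise the localised charge of the free anion above the spread-out charge of the transition state. A barrier pushed up by both effects was what the forecaster expected. On the leaving side, the forecaster judged bromide a good and polarisable leaving group with a long and weak bond to carbon, so it expected that this bond would need only a moderate relative stretch. On the entering side, it reasoned that the release of energy should place the saddle point somewhat before the midpoint of bond formation, while the branching should flatten the carbon and make the geometry fairly symmetric. The forecaster concluded that the oxygen would still stand away from its final bonding distance. Weighing both sides, the forecaster expected a central transition state.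

Now the structures as drawn. In the labelled reaction `C[O-:9].CC[CH:6](CC)[Br:5]>>CC[CH:6](CC)[O:9]C.[Br-:5]` the oxygen O9 carries the negative charge at the start and Br5 carries it at the end. C6 bears one hydrogen, two ethyl groups and the bromine. The bond O9-C6 forms and the bond C6-Br5 breaks. For naming, partner A is `C[O-:9]`, which bears O9, and partner B is `CC[CH:6]([Br:5])CC`, which bears Br5 and C6.

Geometry comes ahead of energy. In the optimised structures the leaving bond starts with a C6-Br5 distance of 2.04 Å at the reactant end of the path, and the saddle point has a C6-Br5 distance of 2.41 Å at the transition state. On this bond, the forecast of 2.45 Å for C6-Br5 is 0.04 Å longer than the calculated value and counts as a hit. The entering bond shows an O9-C6 distance of 2.47 Å, and the path ends with an O9-C6 distance of 1.44 Å at the product end of the path. The blind forecast of 2.05 Å for O9-C6 at the transition state is 0.42 Å shorter than the calculated value.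

The cost of reaching this geometry is the next matter, and for it a convention is needed: the level is ωB97M-V/def2-TZVP//B3LYP-D3(BJ)/ma-def2-SVP (with p functions on hydrogen) in a conductor-like polarizable continuum model of acetonitrile and the energies are given in electronic energy, unless something else is named; a barrier is counted from the separated molecules; the geometries were optimised in that medium too. Deforming the partners to their saddle-point shapes has a price, and the electronic distortion energy of partner B at B3LYP-D3(BJ)/ma-def2-SVP (with p functions on hydrogen) in a conductor-like polarizable continuum model of acetonitrile, 9.6 kcal/mol, is larger than that of partner A, 0.0 kcal/mol. Between them stands an electronic interaction energy of -4.7 kcal/mol between the two distorted partners at the transition state at B3LYP-D3(BJ)/ma-def2-SVP (with p functions on hydrogen) in a conductor-like polarizable continuum model of acetonitrile. The geometry level itself yields a barrier of 5.0 kcal/mol in electronic energy above the separated molecules at B3LYP-D3(BJ)/ma-def2-SVP (with p functions on hydrogen) in a conductor-like polarizable continuum model of acetonitrile. The single-point refinement arrives at a barrier of 4.4 kcal/mol in electronic energy above the separated molecules at ωB97M-V/def2-TZVP//B3LYP-D3(BJ)/ma-def2-SVP (with p functions on hydrogen) in a conductor-like polarizable continuum model of acetonitrile. As to this height, the blind forecast of 20.0 kcal/mol for the barrier in electronic energy above the separated molecules at ωB97M-V/def2-TZVP//B3LYP-D3(BJ)/ma-def2-SVP (with p functions on hydrogen) in a conductor-like polarizable continuum model of acetonitrile lies 15.6 kcal/mol over the calculated value.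

What remains is the place of the saddle point on the path. For the quantities used here, charges are IAO charges and bond orders are Wiberg bond orders in the IAO basis, at B3LYP-D3(BJ)/ma-def2-SVP (with p functions on hydrogen). The calculation finds that O9-C6 has made 17% of its change in bond order at the transition state, while C6-Br5 has made 40% of its change in bond order. Across both, the two forming and breaking bonds have made 28% of their change in bond order on average. Regarding the look of the saddle point, the blind forecast that the transition state would be central does not hold: the transition state is early.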